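`C[Si](C)(C)C[C@@:5]1(F)[CH:9]=[CH:2][C:7]1=O`

Notes for later: one step, six levels. C5 carries a fluorine and a methylene that bears a trimethylsilyl group, and it is bonded to the carbonyl carbon C7 in a four-membered ring. C9 sits next to C5 and C2 next to C7. Each of those two holds one hydrogen, and they are joined by the ring's double bond. As drawn: `C[Si](C)(C)C[C@@:5]1(F)[CH:9]=[CH:2][C:7]1=O>>C[Si](C)(C)C/[C:5](F)=[CH:9]/[CH:2]=[C:7]=O`. Reading across, C7-C5 breaks, C7-C2 rises to a double bond, C9-C5 rises to a double bond and C2-C9 drops to a single bond. The fluorine and the silyl-bearing methylene stay on C5. The step drawn here, read from left to right, is an electrocyclic ring opening of a cyclobutenone to a vinylketene.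

The saddle point and the minima on both sides were optimised at B3LYP-D3(BJ)/def2-SVP, and each other level here is a single point on those geometries. How high is the barrier at the geometry's own level? What does each other level give, and how far does each number sit from the first? First the convention: unless something else is named, an energy here is an electronic energy at B3LYP-D3(BJ)/def2-SVP in the gas phase, and a barrier is counted from the minimum at the reactant end of the path.

The geometry's own level comes first, with a barrier of 31.8 kcal/mol in electronic energy above the minimum at the reactant end of the path at B3LYP-D3(BJ)/def2-SVP in the gas phase. Staying with that basis set, the step shows a barrier of 32.0 kcal/mol in electronic energy above the minimum at the reactant end of the path at B3LYP/def2-SVP//B3LYP-D3(BJ)/def2-SVP in the gas phase. The next level on that basis set brings a barrier of 34.2 kcal/mol in electronic energy above the minimum at the reactant end of the path at PBE0-D3(BJ)/def2-SVP//B3LYP-D3(BJ)/def2-SVP in the gas phase. The third single point on it has a barrier of 37.0 kcal/mol in electronic energy above the minimum at the reactant end of the path at ωB97X-D/def2-SVP//B3LYP-D3(BJ)/def2-SVP in the gas phase. Leaving that basis set, the step shows a barrier of 34.8 kcal/mol in electronic energy above the minimum at the reactant end of the path at M06-2X/6-311+G(d,p)//B3LYP-D3(BJ)/def2-SVP in the gas phase. The final single point brings a barrier of 35.8 kcal/mol in electronic energy above the minimum at the reactant end of the path at ωB97M-V/def2-TZVP//B3LYP-D3(BJ)/def2-SVP in the gas phase.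

Now the product end: what separates the ring from the open chain, level by level? The step starts here from a reaction energy in electronic energy between the minima at the two ends of the path at B3LYP-D3(BJ)/def2-SVP in the gas phase that comes to -9.1 kcal/mol. The first single point gives a reaction energy in electronic energy between the minima at the two ends of the path at B3LYP/def2-SVP//B3LYP-D3(BJ)/def2-SVP in the gas phase that comes to -10.3 kcal/mol. Next in line stands a reaction energy in electronic energy between the minima at the two ends of the path at PBE0-D3(BJ)/def2-SVP//B3LYP-D3(BJ)/def2-SVP in the gas phase that comes to -5.3 kcal/mol. The third entry is a reaction energy in electronic energy between the minima at the two ends of the path at ωB97X-D/def2-SVP//B3LYP-D3(BJ)/def2-SVP in the gas phase that comes to -4.8 kcal/mol. On another basis set the step has a reaction energy in electronic energy between the minima at the two ends of the path at M06-2X/6-311+G(d,p)//B3LYP-D3(BJ)/def2-SVP in the gas phase that comes to -6.8 kcal/mol. The list closes with a reaction energy in electronic energy between the minima at the two ends of the path at ωB97M-V/def2-TZVP//B3LYP-D3(BJ)/def2-SVP in the gas phase that comes to -5.3 kcal/mol.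

Back to the saddle point, in the same order: how far does each single point stand from the geometry's own barrier? Take the first one: in electronic energy in the gas phase, the change from B3LYP-D3(BJ)/def2-SVP to B3LYP/def2-SVP//B3LYP-D3(BJ)/def2-SVP moves the barrier, counted from the minimum at the reactant end of the path, by 0.3 kcal/mol, which counts as about the same. For the next, in electronic energy in the gas phase, the change from B3LYP-D3(BJ)/def2-SVP to PBE0-D3(BJ)/def2-SVP//B3LYP-D3(BJ)/def2-SVP raises the barrier, counted from the minimum at the reactant end of the path, by 2.4 kcal/mol. On the same basis set again, in electronic energy in the gas phase, the change from B3LYP-D3(BJ)/def2-SVP to ωB97X-D/def2-SVP//B3LYP-D3(BJ)/def2-SVP raises the barrier, counted from the minimum at the reactant end of the path, by 5.2 kcal/mol. With the basis set changed as well, in electronic energy in the gas phase, the change from B3LYP-D3(BJ)/def2-SVP to M06-2X/6-311+G(d,p)//B3LYP-D3(BJ)/def2-SVP raises the barrier, counted from the minimum at the reactant end of the path, by 3.1 kcal/mol. Finally, in electronic energy in the gas phase, the change from B3LYP-D3(BJ)/def2-SVP to ωB97M-V/def2-TZVP//B3LYP-D3(BJ)/def2-SVP raises the barrier, counted from the minimum at the reactant end of the path, by 4.0 kcal/mol.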